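One bond has to be made and one has to be broken in `F[B-:2](F)([CH2:1][CH:4]=[CH2:3])[N+:7](Cc1cccnc1)=[CH2:5]>>F[B:2](F)[N:7](Cc1cccnc1)[CH2:5][CH2:3][CH:4]=[CH2:1]`: C3-C5 forms and C1-B2 breaks. As drawn, from left to right, this step is a transfer of the allyl group from boron to the imine carbon within the adduct of an allylborane with an imine, over a ring of six, giving an aminoborane.

In the reactant `[CH2:3]=[CH:4][CH2:1][B-:2](F)(F)[N+:7](=[CH2:5])Cc1cccnc1`, boron B2 carries two fluorine atoms, the allyl group through C1, and the nitrogen N7. N7 bears a formal positive charge, B2 bears a formal negative one, and N7 is doubly bonded to the methylene carbon C5. The alkene end C3 stands at the other end of the allyl group from boron, and C5 lies two bonds from boron by way of N7. Along the allyl group, C4-C1 rises to a double bond and C3-C4 drops to a single bond. N7-C5 drops to a single bond as well, and both formal charges are gone in the product `[CH2:1]=[CH:4][CH2:3][CH2:5][N:7](Cc1cccnc1)[B:2](F)F`. The path from B2 through C1, C4, C3, C5 and N7 returns to B2, and at the saddle point these reacting atoms form a ring of six atoms, a chair.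

The saddle point and the minima on both sides were optimised at B3LYP-D3(BJ)/def2-SVP, and each other level here is a single point on those structures. How high is the barrier at the level of the optimisation? What do the two other levels give for the same structures, and how far do their barriers stand from the first? Energies are given in electronic energy at B3LYP-D3(BJ)/def2-SVP in the gas phase and a barrier is counted from the reactant at its lowest located minimum, unless something else is named. Over the saddle point the calculation gives a 5.5 kcal/mol barrier above the reactant at its lowest located minimum, in electronic energy at B3LYP-D3(BJ)/def2-SVP in the gas phase. The single point at the second level comes to a 7.0 kcal/mol barrier above the reactant at its lowest located minimum, in electronic energy at B3LYP-D3(BJ)/def2-TZVP//B3LYP-D3(BJ)/def2-SVP in the gas phase. The third level, again as a single point, yields a 4.5 kcal/mol barrier above the reactant at its lowest located minimum, in electronic energy at PBE0-D3(BJ)/def2-TZVP//B3LYP-D3(BJ)/def2-SVP in the gas phase.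

Now the energy of the product against the reactant. The level of the optimisation has a -24.7 kcal/mol reaction energy between the reactant and the product, each at its lowest located minimum, in electronic energy at B3LYP-D3(BJ)/def2-SVP in the gas phase. The second level yields a -24.2 kcal/mol reaction energy between the reactant and the product, each at its lowest located minimum, in electronic energy at B3LYP-D3(BJ)/def2-TZVP//B3LYP-D3(BJ)/def2-SVP in the gas phase, and the third yields a -26.2 kcal/mol reaction energy between the reactant and the product, each at its lowest located minimum, in electronic energy at PBE0-D3(BJ)/def2-TZVP//B3LYP-D3(BJ)/def2-SVP in the gas phase.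

How far does each of the other barriers stand from the one at the level of the optimisation? With B3LYP-D3(BJ)/def2-SVP as the reference, B3LYP-D3(BJ)/def2-TZVP//B3LYP-D3(BJ)/def2-SVP gives a barrier, counted from the reactant at its lowest located minimum, that is 1.5 kcal/mol higher, in electronic energy in the gas phase. For the third level, with B3LYP-D3(BJ)/def2-SVP as the reference, PBE0-D3(BJ)/def2-TZVP//B3LYP-D3(BJ)/def2-SVP moves the barrier, counted from the reactant at its lowest located minimum, by no more than 1.0 kcal/mol, in electronic energy in the gas phase: the two values count as about the same.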